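In the reaction `O=[C:1]1[CH2:5]/[C:7](=C\c2ccncc2)[O:4]1>>O=[C:1]=[O:4].C(c1ccncc1)=[C:7]=[CH2:5]`, C1 carries a carbonyl oxygen, C5 is a methylene carbon with two hydrogens, and C7 bears an exocyclic double bond to a methine carbon, which holds a pyridine ring through the ring carbon para to the nitrogen. The step drawn here, read from left to right, is a loss of carbon dioxide from a 4-alkylidene beta-lactone to an allene. The reactant `O=[C:1]1[CH2:5]/[C:7](=C\c2ccncc2)[O:4]1` is a four-membered ring of C1, C5, C7 and O4, in which O4 joins the carbonyl carbon C1 to the alkene carbon C7, and C5 links the same two carbons on the other side. Two ring bonds break: C5-C1 and O4-C7. C1-O4 rises to a double bond, and C1 leaves with its two oxygens as carbon dioxide, `O=C=O`. C5-C7 rises to a double bond, and the second product `[CH2:5]=[C:7]=Cc1ccncc1` is an allene in which C7 stands between C5, now a terminal methylene, and the methine carbon with the pyridine ring. A solvent model enters by single points alone, on the geometries optimised in the gas phase; the level is B3LYP-D3(BJ)/def2-SVP throughout, and the kind of energy is electronic; barriers are heights above the reactant at its lowest located minimum. For this step a barrier of 49.8 kcal/mol in the gas phase stands beside one of 49.2 kcal/mol in a conductor-like polarizable continuum model of toluene, a shift of -0.6 kcal/mol with the change of medium. In the class as counted, 60 steps, a median shift of -1.1 kcal/mol is found, and a span of -1.9 kcal/mol to -0.2 kcal/mol for eight of ten; this step belongs to those counted and lies within that span. When a further step of the class is taken up, the barrier in the gas phase less 1.1 kcal/mol serves as the estimate of the one in the conductor-like model of toluene; the margin that goes with the estimate is 0.9 kcal/mol, the span's greatest distance from the median; no error of a continuum model is in that margin, only the spread of the shift; the margin of this class is larger than half of its median shift (0.9 kcal/mol against 1.1 kcal/mol): in eight of ten counted steps the barrier shifts the same way, by -1.9 kcal/mol at one end and -0.2 kcal/mol at the other. Worked through for this step, 49.8 kcal/mol less 1.1 kcal/mol equals 48.7 kcal/mol, and the calculation in the conductor-like model of toluene has 49.2 kcal/mol, and that leaves 0.5 kcal/mol, inside the margin; with nothing taken off the gap would be 0.6 kcal/mol.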